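A student asks: when the group on the alkyne carbon changes, what else changes along with the barrier of this ring closure?

Let us start with the drawing, taking the trifluoromethyl member: `C/[C:5](C1OCCO1)=[S+:6]\[O-:4].FC(F)(F)[C:2]#[CH:7]>>C[C@@:5]1(C2OCCO2)[S:6][O:4][C:2](C(F)(F)F)=[CH:7]1`. On one side stands `C/[C:5](=[S+:6]\[O-:4])C1OCCO1`, the same molecule in all four members. Its C5 carries a methyl group and a five-membered ring with two oxygen atoms. C5 is double-bonded to S6, which bears a formal positive charge and is joined to O4, which bears a formal negative charge. On the other side stands `[CH:7]#[C:2]C(F)(F)F`, with hydrogen on the end carbon C7 and the trifluoromethyl group on C2.

Two bonds form, C5-C7 and O4-C2, and the reacting atoms C5, S6, O4, C2 and C7 make a ring of five atoms at the transition state. C5-S6 drops to a single bond. C7-C2 is drawn triple on the left of the arrow and double on the right.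

What differs from member to member? Only the group on C2, the atom that takes up O4. The alkyne is `[CH:7]#[C:2]C(F)F` in the difluoromethyl member, `[CH:7]#[C:2]CC#N` in the cyanomethyl member and `[CH:7]#[C:2]C` in the methyl member. The varied group sits directly on a reacting atom in every case. Grouped as drawn, the trifluoromethyl and difluoromethyl members have fluorine on the carbon attached to C2. In the cyanomethyl member, a methylene carbon attached to C2 carries the cyano group. In the methyl member, that carbon carries hydrogen alone.

How high is the climb for each? What follows is electronic energy at ωB97M-V/def2-TZVP on geometries from B3LYP-D3(BJ)/def2-SVP in the gas phase, with each barrier counted from the separated molecules, wherever nothing else is named. Take the two members with fluorine: the barrier in electronic energy above the separated molecules at ωB97M-V/def2-TZVP//B3LYP-D3(BJ)/def2-SVP in the gas phase for the trifluoromethyl member, 20.6 kcal/mol, and that for the difluoromethyl member, 20.2 kcal/mol, are about the same. Now the other two: the barrier in electronic energy above the separated molecules at ωB97M-V/def2-TZVP//B3LYP-D3(BJ)/def2-SVP in the gas phase for the cyanomethyl member, 21.6 kcal/mol, is lower than that for the methyl member, 24.0 kcal/mol. Across the four, the calculation has a range of 3.8 kcal/mol between the lowest and the highest value of the barrier in electronic energy above the separated molecules at ωB97M-V/def2-TZVP//B3LYP-D3(BJ)/def2-SVP in the gas phase in the series.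

Which other quantity moves with these barriers? Begin with the energy of the whole step. In rising order of the reaction energy in electronic energy between the separate, relaxed molecules of the two sides at ωB97M-V/def2-TZVP//B3LYP-D3(BJ)/def2-SVP in the gas phase: the cyanomethyl member, -56.9 kcal/mol, and the trifluoromethyl member, -56.9 kcal/mol, and the difluoromethyl member, -56.2 kcal/mol, about the same; the methyl member, -53.5 kcal/mol.

Next comes the structure at the saddle point. By bond order is meant the Wiberg bond order in the IAO basis, at B3LYP-D3(BJ)/def2-SVP. As for its place on the path, the transition state is early in all four members.

How far have the forming bonds come? The two forming bonds have made 30% of their change in bond order on average at the transition state of the trifluoromethyl member, and the two forming bonds have made 31% of their change in bond order on average at the transition state of the difluoromethyl member. Beside these, the two forming bonds have made 31% of their change in bond order on average at the transition state of the cyanomethyl member, and the two forming bonds have made 31% of their change in bond order on average at the transition state of the methyl member.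

How evenly do the two bonds grow? The optimised structures have a synchronicity of 0.89 at the transition state of the trifluoromethyl member and a synchronicity of 0.86 at the transition state of the difluoromethyl member. Beside them stand a synchronicity of 0.81 at the transition state of the cyanomethyl member and a synchronicity of 0.75 at the transition state of the methyl member. Looking at the two forming bonds of one member, C5-C7 is further along than O4-C2 at the transition state of the methyl member.

One length remains, that of the new bond to the carbon carrying the varied group. In rising order of the length of O4-C2 at the transition state: the trifluoromethyl member, 2.12 Å, and the difluoromethyl member, 2.14 Å, about the same; the cyanomethyl member, 2.22 Å; the methyl member, 2.31 Å.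

Does the O4-C2 distance go along with the barrier here?

Among the four members, in every pair that differs in both, the lower barrier in electronic energy above the separated molecules at ωB97M-V/def2-TZVP//B3LYP-D3(BJ)/def2-SVP in the gas phase goes with the shorter O4-C2 distance at the transition state.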